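Look at the chain as drawn, `C=C(c1ccccc1)/[CH:3]=[CH:6]\[CH:5]=[CH:8]/[CH2:7]C>>C=C(c1ccccc1)[CH2:3]/[CH:6]=[CH:5]\[CH:8]=[CH:7]\C`. What sits on the reacting atoms? C7 carries a methyl group and the hydrogen H7. C3 carries one hydrogen of its own, and its neighbour is the carbon that bears the phenyl ring and a methylene end. Between them run C6, C5 and C8. Now read across the two sides. H7-C3 forms and H7-C7 breaks. C7-C8 rises to a double bond, and so does C5-C6. C8-C5 drops to a single bond, and so does C6-C3.

As drawn, from left to right, this step is a [1,5]-sigmatropic hydrogen shift.

How high should the climb be? The forecaster reasoned that the phenyl-bearing vinyl group on C3 extended the conjugated system. The forecaster thought that this delocalisation would ease the transition state somewhat, and that the methyl group on C7 would give a small help. A barrier a little lowered by these groups was expected. And how should the two sides compare? The forecaster reasoned that the product would lose the conjugation running from the ring through the chain, and that this loss would cost energy. The forecaster thought that the product diene with its one trans double bond would win back part of that cost. The step was expected to be nearly thermoneutral and very slightly uphill.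

One convention before the numbers: what follows is electronic energy at ωB97M-V/def2-TZVP on geometries from B3LYP-D3(BJ)/def2-SVP in the gas phase wherever nothing else is named, with each barrier counted from the reactant at its lowest located minimum. So how high is it? The calculation arrives at a barrier of 38.2 kcal/mol in electronic energy above the reactant at its lowest located minimum at ωB97M-V/def2-TZVP//B3LYP-D3(BJ)/def2-SVP in the gas phase. The blind forecast of 33.0 kcal/mol for the barrier in electronic energy above the reactant at its lowest located minimum at ωB97M-V/def2-TZVP//B3LYP-D3(BJ)/def2-SVP in the gas phase lies 5.2 kcal/mol under the calculated value.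

Now keep that saddle point and change the kind of energy. Zero-point energy comes in with a barrier of 34.6 kcal/mol in electronic energy with zero-point energy above the reactant at its lowest located minimum at ωB97M-V/def2-TZVP//B3LYP-D3(BJ)/def2-SVP in the gas phase. Enthalpy comes next, with a barrier of 34.1 kcal/mol in enthalpy above the reactant at its lowest located minimum at ωB97M-V/def2-TZVP//B3LYP-D3(BJ)/def2-SVP in the gas phase. Free energy with harmonic modes brings a barrier of 36.3 kcal/mol in free energy (harmonic, 1 atm) above the reactant at its lowest located minimum at ωB97M-V/def2-TZVP//B3LYP-D3(BJ)/def2-SVP in the gas phase. With the low modes after Grimme you get a barrier of 35.5 kcal/mol in free energy (low modes after Grimme, 1 atm) above the reactant at its lowest located minimum at ωB97M-V/def2-TZVP//B3LYP-D3(BJ)/def2-SVP in the gas phase. And what is a standard state? The standard state of a free energy for dissolved species is the agreed concentration to which each species is referred. Moving to that footing, the harmonic treatment gives a barrier of 36.3 kcal/mol in free energy (harmonic, 1 M) above the reactant at its lowest located minimum at ωB97M-V/def2-TZVP//B3LYP-D3(BJ)/def2-SVP in the gas phase, and the Grimme treatment gives a barrier of 35.5 kcal/mol in free energy (low modes after Grimme, 1 M) above the reactant at its lowest located minimum at ωB97M-V/def2-TZVP//B3LYP-D3(BJ)/def2-SVP in the gas phase.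

What about the method, on the same geometries? The barrier in electronic energy above the reactant at its lowest located minimum in the gas phase, always with the saddle point and the minima on both sides as optimised at B3LYP-D3(BJ)/def2-SVP, comes to 35.5 kcal/mol at B3LYP-D3(BJ)/def2-SVP, 39.4 kcal/mol at B3LYP/6-31G(d), 38.0 kcal/mol at M06-2X/6-311+G(d,p), 34.4 kcal/mol at PBE0-D3(BJ)/def2-TZVP and 38.2 kcal/mol at ωB97M-V/def2-TZVP. Now measure each one against the method of the geometry. Going from B3LYP-D3(BJ)/def2-SVP to B3LYP/6-31G(d)//B3LYP-D3(BJ)/def2-SVP, in electronic energy in the gas phase, raises the barrier, counted from the reactant at its lowest located minimum, by 3.9 kcal/mol. Next, going from B3LYP-D3(BJ)/def2-SVP to M06-2X/6-311+G(d,p)//B3LYP-D3(BJ)/def2-SVP, in electronic energy in the gas phase, raises the barrier, counted from the reactant at its lowest located minimum, by 2.5 kcal/mol. Last, going from B3LYP-D3(BJ)/def2-SVP to PBE0-D3(BJ)/def2-TZVP//B3LYP-D3(BJ)/def2-SVP, in electronic energy in the gas phase, lowers the barrier, counted from the reactant at its lowest located minimum, by 1.1 kcal/mol.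

Where does the step lead? The path ends with a reaction energy of -0.6 kcal/mol in electronic energy between the minima at the two ends of the path at ωB97M-V/def2-TZVP//B3LYP-D3(BJ)/def2-SVP in the gas phase. The same path shows a reaction energy of 0.3 kcal/mol in electronic energy between the minima at the two ends of the path at B3LYP-D3(BJ)/def2-SVP in the gas phase. The two sides have a reaction energy of -0.7 kcal/mol in electronic energy between the separate, relaxed molecules of the two sides at ωB97M-V/def2-TZVP//B3LYP-D3(BJ)/def2-SVP in the gas phase. The blind forecast of 1.0 kcal/mol for the reaction energy in electronic energy between the separate, relaxed molecules of the two sides at ωB97M-V/def2-TZVP//B3LYP-D3(BJ)/def2-SVP in the gas phase lies 1.7 kcal/mol over the calculated value and counts as a hit.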